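`O=[c:9]1[o:1][c:8](-c2cccc(Cc3ccccc3)c2)[n:5][s:4]1`

The ring in this case has five members: one oxygen, one nitrogen, one sulfur and two carbons. C9 is a carbonyl carbon with O1 and S4 as its ring neighbours. C8 sits between O1 and N5 and bears a phenyl ring, which in turn carries a benzyl group in the meta position. N5 and S4 are joined to each other, so the ring runs C9, O1, C8, N5, S4 and back to C9. The reaction as drawn is `O=[c:9]1[o:1][c:8](-c2cccc(Cc3ccccc3)c2)[n:5][s:4]1>>O=[C:9]=[O:1].c1ccc(Cc2cccc([C:8]#[N+:5][S-:4])c2)cc1`. As drawn, from left to right, this step is a loss of carbon dioxide from a 1,3,4-oxathiazol-2-one to a nitrile sulfide. Two bonds break, C8-O1 and S4-C9. C9 leaves with O1 and the carbonyl oxygen in the carbon dioxide, while C8, N5 and S4 stay with the aryl group.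

The forecaster reasoned that these two bonds are unequal. It judged S4-C9 to be long and weak. It reasoned that the sulfur lone pairs could support a developing negative charge. A shorter and stronger bond would be expected at the carbon-oxygen end. The forecaster argued that conjugation with the aryl ring should make C8 resist the change toward a linear nitrile until sulfur had let go. S4-C9 should therefore stretch first, and C8-O1 should lengthen markedly only then. The forecaster expected one saddle on a path of two recognizable stages. It reasoned that bond breaking is partly compensated by multiple-bond formation in the fragments, so the transition state should sit roughly midway. The forecaster judged the barrier height by weighing the ring cleavage against the release of carbon dioxide.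

In what follows, energies are given in electronic energy at B3LYP-D3(BJ)/def2-SVP in the gas phase, unless something else is named, and a barrier is counted from the minimum at the reactant end of the path. By bond order is meant the Wiberg bond order in the IAO basis. The two bonds to watch are C8-O1 and S4-C9: 2% into the stretch of the path in which the bonds change, the electronic energy at B3LYP-D3(BJ)/def2-SVP in the gas phase stands at 5.9 kcal/mol above the minimum at the reactant end of the path; C8-O1 is 1.46 Å long (bond order 0.96), S4-C9 is 1.84 Å long (0.98).

Where on the path does the transition state lie? The transition state lies at 48% of the stretch of the path in which the bonds change. The saddle point has a barrier in electronic energy above the minimum at the reactant end of the path at B3LYP-D3(BJ)/def2-SVP in the gas phase that comes to 33.5 kcal/mol. Beside it stands a barrier in electronic energy above the minimum at the reactant end of the path at ωB97M-V/def2-TZVP//B3LYP-D3(BJ)/def2-SVP in the gas phase that comes to 41.0 kcal/mol. On the height of the saddle point, the blind forecast of 31.0 kcal/mol for the barrier in electronic energy above the minimum at the reactant end of the path at B3LYP-D3(BJ)/def2-SVP in the gas phase lies 2.5 kcal/mol under the calculated value. The blind forecast that the transition state would be central does not hold: judged by how far the bond changes have come, the transition state is late.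

Do C8-O1 and S4-C9 change together or one after the other? The forecast that S4-C9 would change before C8-O1 along the path does not hold: along the path C8-O1 changes before S4-C9. In the calculation, C8-O1 is half changed at 32% of the stretch of the path in which the bonds change, while S4-C9 is half changed at 48% of that stretch. At the transition state, C8-O1 is further along than S4-C9. As for the shape of the path, the blind forecast that the path would run in two stages does not hold: the path has a single stage.

The same two bonds, C8-O1 and S4-C9, come next: 98% into the stretch of the path in which the bonds change, the electronic energy at B3LYP-D3(BJ)/def2-SVP in the gas phase stands at 18.8 kcal/mol above the minimum at the reactant end of the path; C8-O1 is 2.49 Å long (bond order 0.02), S4-C9 is 2.70 Å long (0.11). The point at 98% of that stretch is not the path's end: its energy stands 10.5 kcal/mol above the minimum at the product end of the path. The calculation gives a reaction energy in electronic energy between the minima at the two ends of the path at B3LYP-D3(BJ)/def2-SVP in the gas phase that comes to 8.3 kcal/mol.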